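In `CO[C:8]1=[CH:1][CH2:13][CH2:10][CH:12]=[C:7]1C.N#C/[CH:4]=[CH:5]/C#N>>CO[c:8]1[cH:1][cH:13][cH:10][cH:12][c:7]1C.N#C[CH2:4][CH2:5]C#N`, the ring of the left-hand molecule bears a methoxy group on C8 and a methyl group on C7, two neighbouring ring carbons, and each alkene carbon of its partner, C4 and C5, bears one cyano group and one hydrogen. As drawn, from left to right, this step is a transfer of two hydrogens from a dihydroarene to an alkene, drawn as one step. The ring of the dihydroarene holds six carbons. Two of its bonds are drawn double, C8-C1 and C12-C7, and the substituted carbons C8 and C7 link these two double bonds. The remaining two ring atoms, C13 and C10, are neighbouring methylene carbons. C13 is bonded to C1 and carries H13 beside a second hydrogen; C10 is bonded to C12 and carries H10 beside a second hydrogen. C1 and C12 each bear one hydrogen. The two cyano groups stand trans across C4-C5 as drawn. On the product side, the ring molecule has a benzene ring, and C13 and C10 each bear one hydrogen. Its partner is succinonitrile, in which C4 and C5 are methylene carbons, each bonded to a cyano group. H13 passes from C13 to C4, and H10 passes from C10 to C5: H13-C13 and C10-H10 break, while H13-C4 and H10-C5 form. C4-C5 drops to a single bond. In the benzene ring, C13-C10, C13-C1, C10-C12 and C8-C7 gain double-bond character, and C8-C1 and C12-C7 are ring bonds of the same kind. The geometries come from B3LYP-D3(BJ)/def2-SVP and stay the same at both levels; a reaction energy is the difference between the separate, relaxed molecules of the two sides; electronic energies in the gas phase are used throughout. This step's reaction energy is -38.2 kcal/mol at M06-2X/def2-TZVP and -37.6 kcal/mol at ωB97M-V/def2-TZVP; the shift is +0.6 kcal/mol. In this class, with 42 steps counted, shifts run from +0.4 kcal/mol to +0.8 kcal/mol in eight cases of ten, with a median of +0.6 kcal/mol; among those counted, this step lies inside that span. With a further step of this class in hand, the class's rule gives that step's reaction energy at ωB97M-V/def2-TZVP as the one at M06-2X/def2-TZVP plus 0.6 kcal/mol, usually to within 0.2 kcal/mol, as far as that span reaches from the median; it is the shift's spread that the margin measures: how near either level comes to the true value is another matter. Worked on this step, -38.2 kcal/mol plus 0.6 kcal/mol makes -37.6 kcal/mol: the value at ωB97M-V/def2-TZVP, to the tenth.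

How often such an estimate holds was counted on some computed cases of the class; for further cases it may hold less often.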